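Exam question: for the step `CC(=O)OCC(=O)[N:9]=[S@@:3](C)[CH2:4][C:2](C)=[CH2:5]>>CC(=O)OCC(=O)[N:9]([CH2:5][C:2](C)=[CH2:4])[S:3]C`, how high is the barrier and what does the transition state look like?

The forecaster reasoned at first sight that the allyl group would shift from sulfur to nitrogen in one move with no intermediate. The step drawn here, read from left to right, is a [2,3] rearrangement of an allyl sulfilimine to an N-allyl sulfenamide.

The drawn structures say what has to change. In the reactant S3 carries a methyl group, a double bond to N9 and the allyl chain through C4. C2 bears a methyl group and the double bond to C5. N9 carries a carbonyl group, and behind that carbonyl stand a methylene group and an acetate ester. In the product N9 is bonded to S3, to C5 and to the carbonyl carbon, and S3 keeps its methyl group. So C5-N9 forms and C4-S3 breaks, while C2-C4 rises to a double bond and C5-C2 drops to a single bond.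

The forecaster reasoned that the sulfur-nitrogen link going from formally double to single should supply driving force. It expected the new carbon-nitrogen bond to add to that. The product was expected to lie well below the reactant. The forecaster argued that the carbonyl on N9 should make that nitrogen a weaker nucleophile and raise the barrier. It argued that the methyl group on C2 should help by stabilising partial positive character in the allylic fragment. The forecaster judged that a rearrangement of this sort should run under mild conditions. The forecaster concluded that the transition state should be early because the step should release energy. It expected C4-S3 to be stretched beyond a normal single bond at that point. It expected C5-N9 to be still well above its final single-bond length. Such a structure should resemble the reactant more than the product.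

Now the optimised structures. The bond that breaks starts with a C4-S3 distance of 1.90 Å at the reactant end of the path. The saddle point has a C4-S3 distance of 2.47 Å at the transition state, and the forecast of 2.35 Å for C4-S3 was 0.12 Å too short, which counts as a hit. For the bond that forms, the same structure has a C5-N9 distance of 2.34 Å. The forecast of 2.20 Å for C5-N9 was 0.14 Å too short, which counts as a hit. The finished bond comes to a C5-N9 distance of 1.47 Å at the product end of the path. The saddle point has a single imaginary frequency of 226i cm-1, and of the stretching of the two forming and breaking bonds in the imaginary mode, C5-N9 makes up 65%. The path has a single stage.

For the energies, unless something else is named, barriers are counted from the minimum at the reactant end of the path and given in electronic energy, in the gas phase, at ωB97M-V/def2-TZVP//B3LYP-D3(BJ)/def2-SVP. Keeping the structures of the saddle point and of the minima on both sides as B3LYP-D3(BJ)/def2-SVP gave them, the barrier in electronic energy above the minimum at the reactant end of the path in the gas phase is 11.8 kcal/mol at B3LYP-D3(BJ)/def2-SVP, 12.3 kcal/mol at B3LYP-D3(BJ)/6-31G(d), 18.6 kcal/mol at M06-2X/6-311+G(d,p), 15.1 kcal/mol at PBE0-D3(BJ)/def2-SVP and 22.6 kcal/mol at ωB97M-V/def2-TZVP. The blind forecast of 22.0 kcal/mol for the barrier in electronic energy above the minimum at the reactant end of the path at ωB97M-V/def2-TZVP//B3LYP-D3(BJ)/def2-SVP in the gas phase was 0.6 kcal/mol too low, which counts as a hit. Between the two ends lies a reaction energy of -19.9 kcal/mol at ωB97M-V/def2-TZVP//B3LYP-D3(BJ)/def2-SVP in the gas phase, in electronic energy, between the minima at the two ends of the path. Two of the continuum treatments come next. The barrier, counted from the reactant at its lowest located minimum, rises by 1.8 kcal/mol on the way from the gas phase into the SMD (solvation model based on density) continuum model of toluene, at B3LYP-D3(BJ)/def2-SVP, in electronic energy. The barrier, counted from the reactant at its lowest located minimum, rises by 4.4 kcal/mol on the way from the gas phase into the SMD (solvation model based on density) continuum model of acetonitrile, at B3LYP-D3(BJ)/def2-SVP, in electronic energy.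

The last question is the look of the transition state. For the progress of the bonds, by bond order is meant the Wiberg bond order in the IAO basis, by charge the IAO charge, at B3LYP-D3(BJ)/def2-SVP. The two drawn changes stand at a C5-N9 bond order of 0.25 at the transition state and a C4-S3 bond order of 0.36. The allyl framework carries a C2-C4 bond order of 1.42 and a C5-C2 bond order of 1.50. S3 carries 0.83 e on S3 at the reactant end of the path and then 0.54 e on S3 at the transition state. N9 carries -0.67 e on N9 at the reactant end of the path and then -0.55 e on N9 at the transition state. C5-N9 has made 25% of its change in bond order, and C4-S3 has made 56% of its change in bond order. At the transition state, C4-S3 is further along than C5-N9. The two forming and breaking bonds have made 41% of their change in bond order on average at the transition state. The blind forecast that the transition state would be early does not hold: the transition state is central.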